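The question is what stands on each side of this step and which bonds differ between the two sides. In `COC(=O)[N-:7][N+:4](C)=[CH2:2].COB(OC)[C:1]#[CH:5]>>COB(OC)[C:1]1=[CH:5][N:7](C(=O)OC)[N:4](C)[CH2:2]1`, a methyl group sits on N4 and a methoxycarbonyl group on N7, while C1 bears a dimethoxyboryl group and C5 bears a hydrogen. As drawn, from left to right, this step is a 1,3-dipolar cycloaddition of an azomethine imine to an alkyne.

The left-hand molecule, the azomethine imine, is an open chain of three reacting atoms. C2 is a methylene end with a double bond to N4, and N4 has a single bond to N7. N4 bears the positive formal charge and N7 the negative one. The second molecule is a terminal alkyne, with a triple bond between C1 and C5; the boron on C1 holds two methoxy groups.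

The right-hand side is a single neutral molecule with no formal charges. Its five-membered ring runs through C1, C5, N7, N4 and C2, and the two nitrogens are neighbours in it. Two bonds form. C2-C1 is the new bond from the methylene carbon to the boron-bearing carbon of the alkyne, and N7-C5 is the new bond from the negatively charged nitrogen to the alkyne carbon with the hydrogen. No connection between two atoms is gone. C2-N4 drops to a single bond, and C1-C5 drops to a double bond, which is the one double bond of the ring, with the boron group on C1.

One set of geometries, optimised at B3LYP-D3(BJ)/def2-SVP, serves both levels; electronic energies in the gas phase are used throughout; each reaction energy is taken between the separate, relaxed molecules of the two sides. This step's reaction energy reads -62.9 kcal/mol at B3LYP-D3(BJ)/def2-SVP and -60.8 kcal/mol at ωB97M-V/def2-TZVP, a shift of +2.1 kcal/mol. For this class (137 counted steps), the median shift is +1.7 kcal/mol, with eight of ten between +0.7 kcal/mol and +2.8 kcal/mol; among those counted, this step lies inside that span. For a further step in this class, add 1.7 kcal/mol to the value at B3LYP-D3(BJ)/def2-SVP, and the result estimates that step's reaction energy at ωB97M-V/def2-TZVP, give or take 1.1 kcal/mol, as far as that span reaches from the median; the margin is on the shift between the two levels alone, not on how accurate either level is. For this step the rule yields -62.9 kcal/mol plus 1.7 kcal/mol, that is -61.2 kcal/mol, where ωB97M-V/def2-TZVP gives -60.8 kcal/mol, 0.4 kcal/mol away, inside the margin.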